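On seeing `C[O:8][C:7](=O)/[C:3](C)=[N:6]/N` and `C[O:8][N:6](N)[C:3](C)=[C:7]=O`, the forecaster thought of a shift of the methoxy oxygen from the ester carbon to the hydrazone nitrogen. As drawn, O8 leaves C7 and ends on N6, with C3 standing between the two termini. The C7-O8 bond breaks and the O8-N6 bond forms. C7-C3 rises to a double bond and C3-N6 drops to a single bond, so that C7 becomes the carbon of a cumulated carbon-carbon-oxygen unit and N6 carries the amino group, the methoxy group and C3. The reacting atoms C7, C3, N6 and O8 form a ring of four atoms at the transition state.

The forecaster reasoned that the migrating oxygen would have to bridge two centres kept apart by C3 while the pi system along C7, C3 and N6 reorganised. It reasoned that the orbital overlap in such a four-centre arrangement would be poor. The forecaster judged the ester a very stable arrangement and the cumulated product a high-energy one. It thought that the new oxygen-nitrogen bond would be weaker than the carbon-oxygen bond given up. The forecaster argued that the lone pair of the terminal amino nitrogen and the methyl group on C3 could help a little, but that they could not offset the loss of the ester. The product was expected to lie above the reactant, and from this the forecaster inferred that the transition state should look like the product. The ester carbon-oxygen bond should then be stretched beyond a normal single bond, and the oxygen-nitrogen contact should still be long compared with a normal single bond. For the barrier the forecaster assumed the range of an uncatalysed four-centre rearrangement.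

The geometry of the saddle point comes first. In the optimised structures, the bond to be given up starts with C7-O8 measuring 1.35 Å at the reactant end of the path, and the saddle point shows C7-O8 measuring 1.83 Å at the transition state. On this length, the forecast of 1.90 Å for C7-O8 is 0.07 Å longer than the calculated value and counts as a hit. The other contact of O8 appears with O8-N6 measuring 1.79 Å, and the product minimum has O8-N6 measuring 1.46 Å at the product end of the path. The blind forecast of 1.80 Å for O8-N6 at the transition state is 0.01 Å longer than the calculated value and counts as a hit. The saddle point carries a single imaginary frequency of 303i cm-1; within that mode, C7-O8 makes up 62% of the stretching of the two forming and breaking bonds in the imaginary mode, while O8-N6 makes up 38% of the stretching of the two forming and breaking bonds in the imaginary mode.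

How far has the bonding changed at this point? For what follows, charges are IAO charges and bond orders are Wiberg bond orders in the IAO basis, at B3LYP-D3(BJ)/def2-SVP. The computed wavefunction has a bond order of 0.40 for C7-O8 at the transition state and a bond order of 0.56 for O8-N6. The two bonds of the carbon-nitrogen backbone show a bond order of 1.52 for C7-C3 and a bond order of 0.99 for C3-N6. Expressed as progress, C7-O8 has made 65% of its change in bond order, and O8-N6 has made 62% of its change in bond order. For the pair, the two forming and breaking bonds have made 63% of their change in bond order on average. As to where the saddle point lies, the blind forecast that the transition state would be late holds: the transition state is late. Along the whole way, the path runs in one stage.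

The charges of the three heteroatom-bonded centres can be followed from the reactant to the saddle point. The nitrogen terminus goes from N6 with a charge of -0.15 e at the reactant end of the path to N6 with a charge of 0.01 e at the transition state. The carbon terminus goes from C7 with a charge of 0.49 e at the reactant end of the path to C7 with a charge of 0.40 e at the transition state. The migrating oxygen goes from O8 with a charge of -0.32 e at the reactant end of the path to O8 with a charge of -0.35 e at the transition state.

The energies remain. By convention, the level is ωB97M-V/def2-TZVP//B3LYP-D3(BJ)/def2-SVP in the gas phase and the energies are given in electronic energy, unless something else is named; a barrier is counted from the minimum at the reactant end of the path. The step as a whole has a 58.1 kcal/mol reaction energy in electronic energy between the minima at the two ends of the path at ωB97M-V/def2-TZVP//B3LYP-D3(BJ)/def2-SVP in the gas phase. How high is the saddle point at the other functionals? One of them gives a 70.5 kcal/mol barrier in electronic energy above the minimum at the reactant end of the path at B3LYP-D3(BJ)/def2-SVP in the gas phase. Another gives a 77.6 kcal/mol barrier in electronic energy above the minimum at the reactant end of the path at M06-2X/def2-TZVP//B3LYP-D3(BJ)/def2-SVP in the gas phase. The reference functional yields a 73.3 kcal/mol barrier in electronic energy above the minimum at the reactant end of the path at ωB97M-V/def2-TZVP//B3LYP-D3(BJ)/def2-SVP in the gas phase. Concerning this height, the blind forecast of 52.0 kcal/mol for the barrier in electronic energy above the minimum at the reactant end of the path at ωB97M-V/def2-TZVP//B3LYP-D3(BJ)/def2-SVP in the gas phase lies 21.3 kcal/mol under the calculated value.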